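`C[C@H:7]1[C:2](=O)[CH:9]=[C:3]1c1ccc(Cl)cc1`

The bonds to read off are C2-C7, C2-C9, C3-C7 and C9-C3, in `C[C@H:7]1[C:2](=O)[CH:9]=[C:3]1c1ccc(Cl)cc1>>C/[CH:7]=[C:3](\c1ccc(Cl)cc1)[CH:9]=[C:2]=O`. The step drawn here, read from left to right, is an electrocyclic ring opening of a cyclobutenone to a vinylketene. The reactant is a four-membered ring of C2, C7, C3 and C9. C2 is the ring's carbonyl carbon, and C9 and C3 share the ring's carbon-carbon double bond. C7 carries a methyl group and a hydrogen and is drawn as a stereocentre. C3 carries a para-chlorophenyl group, and C9 carries a hydrogen. The product is an open chain with a ketene end. C2-C7 breaks, and no new bond joins two atoms that were apart in the reactant. C3-C7 rises to a double bond, C9-C3 drops to a single bond, and C2-C9 rises to a double bond. C2 now has two double bonds, one to C9 and one to its oxygen. The stereocentre at C7 is gone: C7 is an alkene carbon in the product, and the drawing places its methyl group cis to the para-chlorophenyl group across C3-C7. All energies are electronic energies in the gas phase; reaction energies are differences between the reactant and the product, each at its lowest located minimum; both levels are run on one set of geometries, from B3LYP-D3(BJ)/def2-SVP. For this step the calculation gives a reaction energy of 0.8 kcal/mol at B3LYP-D3(BJ)/def2-SVP and of -1.4 kcal/mol at B3LYP-D3(BJ)/def2-TZVP: a shift of -2.2 kcal/mol; the reaction energy's sign turns between the two levels. Over 919 counted steps of this class, the shift has a median of -1.8 kcal/mol, eight of ten from -2.9 kcal/mol to -0.7 kcal/mol; this step is among those counted and lies inside that span. On a further step of the class, the class's rule gives that step's reaction energy at B3LYP-D3(BJ)/def2-TZVP as the one at B3LYP-D3(BJ)/def2-SVP less 1.8 kcal/mol; 1.1 kcal/mol is the margin, as far as that span reaches from the median; such a margin covers the move from one level to the other and says nothing of the error left at the second. Applied to this step, the rule turns 0.8 kcal/mol into -1.0 kcal/mol (less 1.8 kcal/mol), where B3LYP-D3(BJ)/def2-TZVP gives -1.4 kcal/mol, 0.4 kcal/mol away, inside the margin.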